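I start with what is drawn. The reactant is `C=[C:1](NN)[O:9][CH2:8][NH:3]C`. C1 is an alkene carbon. It carries a terminal methylene partner, a hydrazino group and the oxygen O9. O9 is tied on to the methylene carbon C8. C8 is tied to N3, a secondary amine nitrogen with one methyl group and one hydrogen. The chain C1, O9, C8, N3 is unbroken.

Now the products: `[O:9]=[CH2:8]` and `C=[C:1](NN)[NH:3]C`. I compare them with the reactant. N3-C1 forms. C1-O9 breaks. C8-N3 breaks. C8-O9 rises to a double bond. The four reacting atoms close a ring of four at the transition state. N3 moves from C8 to C1, and formaldehyde leaves.

What would one expect from the structures alone? The forecaster reasoned that all the bond changes share the one four-membered arrangement, so the path should run in one stage with no intermediate. It reasoned that a four-center arrangement should give poor orbital overlap, so the barrier was expected to be high. The forecaster thought that the hydrazino group on C1 would leave C1 weakly electrophilic, which should keep the barrier up. The forecaster argued that the making of a carbonyl group would supply driving force, and it expected this to temper the height. On sequence, the forecaster pictured N3 as a nucleophile whose lone pair would reach for C1, so the N3-C1 bond was expected to change before C1-O9. The forecaster judged that the partial bonds would all be of intermediate length, so the transition state should be central.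

Now I walk the path. Two conventions come in here. On energies: unless something else is named, an energy here is an electronic energy at B3LYP-D3(BJ)/def2-SVP in the gas phase, and a barrier is counted from the minimum at the reactant end of the path. On bonding: the bond orders are of Wiberg's kind, in the IAO basis.

I look at the reactant end, at the gap between N3 and C1 and at the two bonds that must go. The calculation finds that at 1% of the stretch of the path in which the bonds change the electronic energy at B3LYP-D3(BJ)/def2-SVP in the gas phase is 24.1 kcal/mol above the minimum at the reactant end of the path, with N3-C1 at 2.20 Å (bond order 0.07), C1-O9 at 1.43 Å (0.96), C8-N3 at 1.41 Å (1.06).

Next question: how high is the top? The climb comes out as a barrier of 58.3 kcal/mol in electronic energy above the minimum at the reactant end of the path at B3LYP-D3(BJ)/def2-SVP in the gas phase. A second level on the same geometry gives a barrier of 56.9 kcal/mol in electronic energy above the minimum at the reactant end of the path at ωB97M-V/def2-TZVP//B3LYP-D3(BJ)/def2-SVP in the gas phase. On the height: the blind forecast of 42.0 kcal/mol for the barrier in electronic energy above the minimum at the reactant end of the path at B3LYP-D3(BJ)/def2-SVP in the gas phase was 16.3 kcal/mol too low.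

Where on the path does the top lie? In the computed path the transition state comes at 33% of the stretch of the path in which the bonds change. The blind forecast that the transition state would be central holds: judged by how far the bond changes have come, the transition state is central.

Which bonds have moved there? I ask about the new bond and the bond to C8. As for these two, along the path N3-C1 changes before C8-N3. For the two bonds at C1, the blind forecast that N3-C1 would change before C1-O9 along the path stays open: the calculation does not settle it.

Now the product end. I look at how the formaldehyde unit stands relative to C1 and N3. There at 100% of the stretch of the path in which the bonds change the electronic energy at B3LYP-D3(BJ)/def2-SVP in the gas phase is 18.3 kcal/mol above the minimum at the reactant end of the path, with N3-C1 at 1.41 Å (bond order 1.06), C1-O9 at 2.71 Å (0.00), C8-N3 at 2.21 Å (0.19).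

Is there a stop on the way? Concerning the shape of the path, the blind forecast that the path would run in one stage holds: the path runs in one stage.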